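The bonds to be made in `Cl[C:1]#[N+:8][O-:4].CC[C:2]#[C:5]C(=O)OC>>CC[c:2]1[o:4][n:8][c:1](Cl)[c:5]1C(=O)OC` are C1-C5 and O4-C2, and the bonds that change order are C1-N8, C5-C2 and N8-O4. The step drawn here, read from left to right, is a 1,3-dipolar cycloaddition of a nitrile oxide to an alkyne.

What is the first molecule? `[O-:4][N+:8]#[C:1]Cl` is the nitrile oxide. Its reacting part is a chain of three atoms, C1, N8 and O4, with a chlorine on C1. C1 is joined to N8 by a triple bond, N8 carries the positive formal charge, and O4 carries the negative one. The two ends of the chain, C1 and O4, are the atoms that take up new bonds.

What is the second molecule? `CC[C:2]#[C:5]C(=O)OC` is the alkyne, with C2 and C5 joined by a triple bond. C2 bears an ethyl group. C5 bears the methyl ester group, attached through the carbonyl carbon of the ester. Neither alkyne carbon carries a hydrogen.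

Which end meets which? C1 of the nitrile oxide bonds to C5, the alkyne carbon with the ester group, and O4 bonds to C2, the alkyne carbon with the ethyl group. The chlorine, the ethyl group and the ester group stay where they are, and none of their own bonds changes in this step.

What stands on the right of the arrow? A five-membered ring of O4, N8, C1, C5 and C2, closed by the new bonds C1-C5 and O4-C2. C1-N8 and C5-C2, triple bonds on the left, are now bonds of this ring, and so is N8-O4. C1 now bears the chlorine, C5 the ester group and C2 the ethyl group. The product is neutral, with formal charges on neither N8 nor O4.

Both barriers count from the separated molecules, at B3LYP-D3(BJ)/def2-SVP in the gas phase, with geometries and harmonic frequencies of that level; in this class two molecules meet at the saddle point. Added here is the change in zero-point energy, the energy that a molecule's vibrations keep even at absolute zero. This reaction's barrier: 4.4 kcal/mol in electronic energy, 5.0 kcal/mol with zero-point energy; the correction is +0.6 kcal/mol. 118 reactions of the class are counted: their median correction is +0.6 kcal/mol, and four of five run from +0.3 kcal/mol to +1.0 kcal/mol. What to try on a further reaction of the class: add 0.6 kcal/mol, allow a margin of 0.4 kcal/mol; at least four cases in five stayed inside that. Here: 4.4 kcal/mol plus 0.6 kcal/mol makes 5.0 kcal/mol, against 5.0 kcal/mol computed: 0.0 kcal/mol apart, inside the margin.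

How often such an estimate holds was counted on some computed cases of the class; for further cases it may hold less often.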